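Exam question: for the step `c1ccc([C:1]#[N+:8][S-:9])cc1.C[C:5]#[C:4]c1ccoc1>>C[c:5]1[c:1](-c2ccccc2)[n:8][s:9][c:4]1-c1ccoc1`, what is the height of the barrier, how long are the two forming bonds at the transition state, and where does that transition state lie on the path?

On seeing the structures the forecaster thought of a linear dipole with C1 and S9 as its two ends. As drawn, from left to right, this step is a 1,3-dipolar cycloaddition of a nitrile sulfide to an alkyne. Partner A is `[S-:9][N+:8]#[C:1]c1ccccc1`, which bears C1, N8 and S9, and partner B is `C[C:5]#[C:4]c1ccoc1`, which bears C4 and C5.

The structures alone give the rest of the setting. In partner A the phenyl ring is bonded to C1, and N8 stands between C1 and S9. In partner B the methyl group is bonded to C5, the furan ring is bonded to C4, and C4 and C5 share the triple bond. The new bonds are C1-C5 and S9-C4. The product is a five-membered ring that carries the phenyl, methyl and furan groups on its carbons.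

The forecaster reasoned that a nitrile sulfide was a reactive dipole and that an alkyne was a good partner. It expected the two substituents on the alkyne and the conjugating aryl groups to raise the barrier somewhat. The forecaster reasoned that sulfur had the larger covalent radius, so the sulfur-carbon contact should stand clearly longer than the carbon-carbon one. The forecaster judged that the product was a stable ring and that the reaction was strongly exothermic. The transition state should then be early, with both forming bonds still long.

The first matter in the calculation is the energy of the step. What follows is electronic energy at ωB97M-V/def2-TZVP on geometries from B3LYP-D3(BJ)/def2-SVP in the gas phase, with each barrier counted from the complex of the two partners, wherever nothing else is named. The whole step comes with a -73.5 kcal/mol reaction energy in electronic energy between the minima at the two ends of the path at ωB97M-V/def2-TZVP//B3LYP-D3(BJ)/def2-SVP in the gas phase. To reach the ring, the partners must pass a barrier that comes to 22.5 kcal/mol in electronic energy above the complex of the two partners at ωB97M-V/def2-TZVP//B3LYP-D3(BJ)/def2-SVP in the gas phase. The blind forecast of 15.0 kcal/mol for the barrier in electronic energy above the complex of the two partners at ωB97M-V/def2-TZVP//B3LYP-D3(BJ)/def2-SVP in the gas phase lies 7.5 kcal/mol under the calculated value. The saddle point has a single imaginary frequency of 368i cm-1, and the path runs in one stage.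

The geometry of that saddle point answers the question of the lengths. The carbon end of the dipole shows C1-C5 measuring 2.32 Å at the transition state. The forecast of 2.25 Å for C1-C5 is 0.07 Å shorter than the calculated value and counts as a hit. The sulfur end shows S9-C4 measuring 2.70 Å. The forecast of 2.55 Å for S9-C4 is 0.15 Å shorter than the calculated value and counts as a hit. The product carries C1-C5 measuring 1.45 Å at the product end of the path and S9-C4 measuring 1.74 Å. Of the stretching of the two forming bonds in the imaginary mode, C1-C5 makes up 79%, and of the stretching of the two forming bonds in the imaginary mode, S9-C4 makes up 21%.

The frontier orbitals of the partners come next. Partner A has the HOMO of partner A at -5.7 eV at B3LYP-D3(BJ)/def2-SVP and the LUMO of partner A at -1.9 eV at B3LYP-D3(BJ)/def2-SVP. Partner B has the HOMO of partner B at -6.1 eV at B3LYP-D3(BJ)/def2-SVP and the LUMO of partner B at -0.3 eV at B3LYP-D3(BJ)/def2-SVP. The gap from the HOMO of partner A to the LUMO of partner B at B3LYP-D3(BJ)/def2-SVP, 5.5 eV, is larger than the gap from the HOMO of partner B to the LUMO of partner A at B3LYP-D3(BJ)/def2-SVP, 4.1 eV.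

The remaining question is the look of the transition state. The charges are IAO charges and the bond orders are of Wiberg's kind, in the IAO basis, at B3LYP-D3(BJ)/def2-SVP. Across the pair, partner A has given up 0.04 e of charge at the transition state, and partner B has taken up 0.04 e of charge at the transition state. On the sulfur atom, the path starts with S9 with a charge of -0.11 e at the reactant end of the path and reaches S9 with a charge of 0.03 e at the transition state. Of the triple bonds of the partners, the saddle point keeps C1-N8 with a bond order of 2.17 and C5-C4 with a bond order of 2.46. The forming bonds have reached C1-C5 with a bond order of 0.23 and S9-C4 with a bond order of 0.23. C1-C5 stands at 19% of its change in bond order, and S9-C4 stands at 20% of its change in bond order. S9-C4 and C1-C5 are about equally far along at the transition state. On average the two forming bonds stand at 19% of their change in bond order at the transition state. On the position along the path, the blind forecast that the transition state would be early holds: the saddle point is early.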